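`C[N:5]([C:8](=O)[O:7]N)[CH3:9]`

The ring of reacting atoms at the saddle point has four members, C9, N5, C8 and O7, in the step `C[N:5]([C:8](=O)[O:7]N)[CH3:9]>>C[N:5]=[C:8]=O.N[O:7][CH3:9]`. A class here gathers steps in which the same bonds change; in this step a carbon-oxygen bond forms, a carbon-nitrogen bond breaks, a carbon-oxygen bond breaks and a carbon-nitrogen single bond becomes a double bond; its fellow members are steps that start from one molecule, from two public data sets, recomputed here. The class takes in which changing bonds share an atom and leaves out all else in a structure; in size the members go up to 10 non-hydrogen atoms.

What is the reactant? It is a single neutral molecule, `C[N:5]([C:8](=O)[O:7]N)[CH3:9]`, a carbamate. N5 carries two methyl groups, and C9 is the carbon of one of them, with its three hydrogens. N5 is also bonded to the carbonyl carbon C8. C8 carries a doubly bonded oxygen and the singly bonded O7. O7 bears an amino group on its other side.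

How do the four reacting atoms lie in this molecule? They form an open chain in the order C9, N5, C8, O7. C9 and O7 are its two ends, and no bond joins them as drawn.

Which bonds change? C9-N5 breaks and C8-O7 breaks. C9-O7 forms. N5-C8 rises to a double bond.

What comes out? The one molecule gives two. The first, `C[N:5]=[C:8]=O`, is methyl isocyanate: N5 now bears one methyl group, and C8 is doubly bonded to both N5 and its oxygen. The second, `N[O:7][CH3:9]`, is a methoxyamine, in which O7 bears the amino group and the methyl group of C9.

Measured from the minimum at the reactant end of the path, the two barriers share one level, B3LYP-D3(BJ)/def2-SVP, which also gave geometries and harmonic frequencies; the gas counts as ideal, 1 atm, 298.15 K; in this class one molecule passes through the saddle point. To the electronic barrier are added the changes in zero-point energy and thermal enthalpy and the entropy term, which is minus the temperature times the change in entropy. A correction of -2.9 kcal/mol leads from this step's barrier of 87.3 kcal/mol in electronic energy to 84.4 kcal/mol in free energy. Counted over 134 of the class's steps, the correction has a median of -2.9 kcal/mol; the middle four fifths reach from -4.4 kcal/mol to -1.5 kcal/mol; the step told here lies inside that range. With 2.9 kcal/mol taken off, the electronic barrier met the barrier in free energy within 1.5 kcal/mol in at least four of five counted steps; the same serves for a further step of the class. Applied here the rule yields 84.4 kcal/mol, the calculation 84.4 kcal/mol; that leaves 0.0 kcal/mol, which is inside the margin.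

How often such an estimate holds was counted on some computed cases of the class; for further cases it may hold less often.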